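`CC(C)/[C:4](C)=[S+:2]/[O-:5].FC(F)(F)[C:3]#[C:1]C(F)(F)F`

Notes to self on the sulfine and alkyne step.

C4 carries a methyl group and an isopropyl group and is drawn double-bonded to S2. S2 has a formal plus charge, and O5, bound to S2, has a formal minus charge. C4 and O5 are the two ends of the sulfine unit, with S2 in the middle. On the other partner, C3 and C1 are joined by a triple bond, and each of them carries a trifluoromethyl group. Only the labels tell C1 from C3.

The step as drawn: `CC(C)/[C:4](C)=[S+:2]/[O-:5].FC(F)(F)[C:3]#[C:1]C(F)(F)F>>CC(C)[C@:4]1(C)[S:2][O:5][C:1](C(F)(F)F)=[C:3]1C(F)(F)F`. As drawn, from left to right, this step is a 1,3-dipolar cycloaddition of a sulfine (a thiocarbonyl oxide) to an alkyne.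

Reading around the ring on the right-hand side gives C4, S2, O5, C1, C3: five atoms. The drawing asks for a carbon-carbon bond at one end of the sulfine unit and a carbon-oxygen bond at the other. C4-C3 and O5-C1 are the new bonds. C4-S2 drops to a single bond. C3-C1 is drawn triple on the left and double in the ring. S2 stays bound to both C4 and O5. In the ring S2 and O5 carry no formal charge, and C4 holds four different neighbours: the methyl group, the isopropyl group, S2 and C3.

What the drawing leaves open is the energy profile and the timing of the two new bonds, so the path comes next. Two conventions for all of it. Energies are given in electronic energy at B3LYP-D3(BJ)/def2-SVP in the gas phase, unless something else is named, and a barrier is counted from the complex of the two partners. Also, the bond orders are of Wiberg's kind, in the IAO basis and the charges are IAO charges.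

Where does the transition state lie? The transition state lies at 39% of the stretch of the path in which the bonds change. Judged by how far the bond changes have come, the transition state is early.

The atoms to watch there are C4 with C3 and O5 with C1. 39% into the stretch of the path in which the bonds change, the electronic energy at B3LYP-D3(BJ)/def2-SVP in the gas phase stands at 14.5 kcal/mol above the complex of the two partners; C4-C3 is 2.47 Å long (bond order 0.24), O5-C1 is 1.95 Å long (0.38).

How high is the barrier? The calculation gives a barrier of 14.5 kcal/mol in electronic energy above the complex of the two partners at B3LYP-D3(BJ)/def2-SVP in the gas phase. Right beside it stands a barrier of 20.8 kcal/mol in electronic energy above the complex of the two partners at ωB97M-V/def2-TZVP//B3LYP-D3(BJ)/def2-SVP in the gas phase.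

How many stages does the path have? The path has a single stage.

Do C4-C3 and O5-C1 change together or one after the other? O5-C1 reaches half of its change at 49% of the stretch of the path in which the bonds change, and C4-C3 reaches half of its change at 56% of that stretch.

Then the same two pairs of atoms again, C4 with C3 and O5 with C1. 76% into the stretch of the path in which the bonds change, the electronic energy at B3LYP-D3(BJ)/def2-SVP in the gas phase stands at 13.7 kcal/mol below the complex of the two partners; C4-C3 is 1.98 Å long (bond order 0.78), O5-C1 is 1.41 Å long (1.01).

The point at 76% of that stretch is not the path's end: its energy stands 43.7 kcal/mol above the minimum at the product end of the path. The whole step has a -57.4 kcal/mol reaction energy in electronic energy between the minima at the two ends of the path at B3LYP-D3(BJ)/def2-SVP in the gas phase. A basis as small as def2-SVP describes oxidised sulfur poorly. With the geometries unchanged, a better level, ωB97M-V/def2-TZVP, gives this step a reaction energy of -49.6 kcal/mol.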